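`[H]/[N:3]=[C-:9]\[NH+:1]=[N:7]\C.[CH4:6]`

Look at C6, C9, H6 and N7: which bonds have to be made and broken among them? Take the reaction as drawn: `[H]/[N:3]=[C-:9]\[NH+:1]=[N:7]\C.[CH4:6]>>[H]/[N:3]=[C:9](\[NH:1][NH:7]C)[CH3:6]`. The steps of one class all share one pattern of changing bonds between the same elements; in this step a carbon-carbon bond forms, a hydrogen-nitrogen bond forms, a carbon-hydrogen bond breaks and a nitrogen-nitrogen double bond becomes a single bond; the members are steps that start from two molecules, taken from a public data set and computed anew. Membership goes by the changing bonds and by which of them share an atom, not by what else the molecules bear; the largest member has 9 non-hydrogen atoms.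

What are the two molecules? One is methane, with C6 as its carbon and H6 as the one of its four hydrogens that reacts. The other is an open chain running N3, C9, N1, N7, with a methyl group on N7 at its end. N3 bears one hydrogen and is doubly bonded to C9. C9 bears no hydrogen and holds the formal negative charge. N1 bears one hydrogen and the formal positive charge, and it is doubly bonded to N7. Those two charges sit on neighbouring atoms, and the molecule is neutral overall. Which atoms receive the parts of methane? C6-C9 forms and N7-H6 forms, with N1 between C9 and N7 in the chain, C6-H6 breaks, and N1-N7 drops to a single bond. What is new in the product? C9 now bears the methyl group built on C6, N7 bears the former H6 beside its own methyl group, and no formal charge remains.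

Counted from the separated molecules: electronic energies, gas phase, geometries from B3LYP-D3(BJ)/def2-SVP throughout. Between B3LYP-D3(BJ)/def2-SVP and ωB97M-V/def2-TZVP this step's barrier moves by +0.1 kcal/mol: from 19.3 kcal/mol to 19.4 kcal/mol. Over 44 steps of the class, computed alike, that change has a median of +2.3 kcal/mol; its middle eight tenths run from +0.8 kcal/mol to +4.4 kcal/mol: this step lies under the lower end of that span. For a next step computed alike expect the barrier at ωB97M-V/def2-TZVP within 2.1 kcal/mol of its barrier at B3LYP-D3(BJ)/def2-SVP plus the class's median: of the steps counted, eight of ten or more bear that out. This step's own barriers, 19.3 kcal/mol at B3LYP-D3(BJ)/def2-SVP and 19.4 kcal/mol at ωB97M-V/def2-TZVP, differ by 0.1 kcal/mol; once the median is added the distance is 2.2 kcal/mol (the sum: 21.6 kcal/mol): outside the allowance; here the barrier at B3LYP-D3(BJ)/def2-SVP taken as it is lies nearer than the sum. The 44 steps counted include this step.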